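Straight off the drawing: in `Cl[C:1]#[N+:9][O-:5]` a chlorine sits on C1, the carbon end of the chain C1, N9, O5. In `FC(F)(F)/[N:6]=[CH:4]/c1ccccc1` a trifluoromethyl group sits on the nitrogen N6, and the carbon C4 carries a phenyl ring and one hydrogen. On the other side stands `FC(F)(F)[N:6]1[C:1](Cl)=[N:9][O:5][C@@H:4]1c1ccccc1`.

The step drawn here, read from left to right, is a 1,3-dipolar cycloaddition of a nitrile oxide to an imine.

In the nitrile oxide, C1 and N9 share a triple bond, N9 bears a formal plus charge and O5 a formal minus charge, and O5 is bonded to N9 alone. The imine has its double bond between N6 and C4. Two new bonds appear on the product side. C1-N6 forms between the chlorine-bearing carbon and the nitrogen carrying the trifluoromethyl group, and O5-C4 forms between the oxygen and the carbon carrying the phenyl ring. None of the old bonds is gone altogether: C1-N9 drops to a double bond, and N6-C4 drops to a single bond. The new ring has five atoms: N6, C1, N9, O5, C4. N6 ends up with three single bonds, to C1, to C4 and to the carbon of the trifluoromethyl group. C4 has four different neighbours, namely O5, N6, the phenyl ring and hydrogen, and is drawn as a stereocentre with a defined configuration. C1 has chlorine, N6 and its double bond to N9. The formal charges of the nitrile oxide are gone from the product, which is drawn neutral.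

A reaction energy is the difference between the separate, relaxed molecules of the two sides; the geometries come from B3LYP-D3(BJ)/def2-SVP and stay the same at both levels; the comparison is of electronic energies in the gas phase. The reaction energy of this step is -31.9 kcal/mol at B3LYP/def2-SVP, -39.3 kcal/mol at B3LYP-D3(BJ)/def2-SVP; the shift is -7.4 kcal/mol. Over 74 counted steps of this class, the same change of level shifts the reaction energy by -7.3 kcal/mol in the median, by -8.3 kcal/mol to -5.7 kcal/mol in eight of ten; among those counted, this step lies inside that span. For a further step of this class, take 7.3 kcal/mol off its reaction energy at B3LYP/def2-SVP to estimate the one at B3LYP-D3(BJ)/def2-SVP, allowing 1.6 kcal/mol, that span's farthest reach from its median; such a margin covers the move from one level to the other and says nothing of the error left at the second. This step by the rule: -31.9 kcal/mol less 7.3 kcal/mol comes to -39.2 kcal/mol, against -39.3 kcal/mol at B3LYP-D3(BJ)/def2-SVP, a gap of 0.1 kcal/mol, inside the margin.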